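How high a barrier stands between the substrate and the methyl acrylate when the two join through a new carbon-carbon bond?

The reaction as drawn is `c1c2c(C[CH:6]N(S(CCc3ccc(cc3)-c3ccc(cc3)Cl)(=O)=O)C2)ccc1.COC([CH:7]=[CH2:4])=O>>O(C([CH:7][CH2:4][C@@H:6]1Cc2c(cccc2)CN1S(=O)(CCc1ccc(cc1)-c1ccc(cc1)Cl)=O)=O)C`. The change drawn is an addition of a carbon radical to an alkene bearing an acceptor group.

Which bonds have to change? One bond forms, C6-C4. The double bond C4-C7 drops to a single bond. No bond is drawn as breaking.

What sits on the reacting atoms? The substrate holds a six-membered ring with one nitrogen, fused to a benzene ring. C6 belongs to that ring and is bonded to the nitrogen, which carries the sulfonyl group. C4 is the methylene end of the alkene, and C7 bears the ester group. In the product, C7 is the radical centre, next to the ester group.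

How close do C6 and C4 stand at the transition state, and what has become of the alkene bond there? The computed structure shows a C6-C4 length of 2.28 Å at the saddle and a C4-C7 distance of 1.36 Å at the transition state.

What do the structures on either side of it show? For the alkene bond, they have a C4-C7 length of 1.32 Å at the path's reactant end and a C4-C7 distance of 1.48 Å in the path's last minimum. The new bond has C6-C4 of length 1.56 Å at the product end of the path.

Now for the height of the step. To put energies on it, numbers mean gas-phase free energy (low modes treated after Grimme, at 298 K and 1 atm), counted from the complex of the two partners. The coordinates and energies are those of OrbMol v2 (a neural network potential). The computation gives a 5.5 kcal/mol barrier for this addition. The start is one located arrangement of the partners, in one conformer, which need not be the lowest.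

And where does the step finish? The computed balance is a -16.0 kcal/mol reaction energy, from start to end of the path. The potential was built to copy ωB97M-V with def2-TZVPD.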